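The forecaster looked at `CO[c:8]1[cH:9][cH:2]o[cH:7]1.Fc1cccc([CH:4]=[O:3])c1>>CO[C:8]1=[CH:9][C@H:2]2O[C@@H:7]1[C@@H:4](c1cccc(F)c1)[O:3]2` and thought of the furan ring as the four-carbon unit that would meet the carbonyl group of the aldehyde. As drawn, from left to right, this step is a hetero-Diels-Alder reaction of a diene with a heterodienophile. To keep the names straight, partner A is `CO[c:8]1[cH:9][cH:2]o[cH:7]1`, which bears C2, C7, C8 and C9, and partner B is `[O:3]=[CH:4]c1cccc(F)c1`, which bears O3 and C4.

You can read the rest off the drawing. C8 carries the methoxy group, and C7 and C2 flank the ring oxygen of partner A. C4 is the carbonyl carbon of partner B and O3 its oxygen. Two bonds form, C7-C4 and C2-O3. In the drawn product C8-C9 rises to a double bond, C7-C8 and C9-C2 drop to single bonds, and C4-O3 drops to a single bond.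

What would you make of that with nothing but the structures? The forecaster reasoned that the methoxy group on C8 would concentrate electron density on C7. It judged C4 to be the electrophilic end of the carbonyl group and O3 the nucleophilic end. The forecaster concluded that C7 and C4 were the matched pair. It expected C7-C4 to be the tighter of the forming bonds at the saddle point, and it expected C2-O3 to stay long there. And the cost? Partner A would have to give up the special stabilisation of its ring, and a carbonyl double bond would become an ordinary single bond. The forecaster thought the step would come out close to level or mildly uphill. It expected a barrier that would reflect both costs, with no catalyst to help. An uphill step should also put the transition state toward the product, so a late transition state was the expectation.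

Now open the calculation. The saddle point on this path carries a single imaginary frequency of 475i cm-1. The reacting atoms form a ring of six atoms in this endo transition state. How far apart are the two carbons of the new bond there? The optimised structure has C7-C4 measuring 1.86 Å at the transition state, against C7-C4 measuring 1.58 Å at the product end of the path. The blind forecast of 1.97 Å for C7-C4 at the transition state turned out 0.11 Å too long, which counts as a hit.

And the carbon-oxygen contact on the other side of the ring? Here you find C2-O3 measuring 2.01 Å, against C2-O3 measuring 1.46 Å at the product end of the path. The blind forecast of 2.45 Å for C2-O3 at the transition state turned out 0.44 Å too long.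

How far have the bonds come, then? You need a scale for that: by bond order is meant the Wiberg bond order in the IAO basis, by charge the IAO charge, at B3LYP-D3(BJ)/def2-SVP. The two new bonds stand at C7-C4 with a bond order of 0.60 at the transition state and C2-O3 with a bond order of 0.37. Look at the old framework as well, where you find C8-C9 with a bond order of 1.48, C7-C8 with a bond order of 1.13 and C9-C2 with a bond order of 1.27. The carbonyl bond shows C4-O3 with a bond order of 1.32. Measured against the whole change, C7-C4 has covered 65% of the way to its product bond order, and C2-O3 has covered 41% of the way to its product bond order. The two forming bonds have made 53% of their change in bond order on average, with a synchronicity of 0.77 at the transition state. Watch the motion at the saddle point itself: C7-C4 makes up 55% of the stretching of the two forming bonds in the imaginary mode, and C2-O3 makes up 45% of the stretching of the two forming bonds in the imaginary mode.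

Where along the path does that place the saddle point? The blind forecast that the transition state would be late does not hold: this is a central transition state. Does the path pause anywhere on its way? The path has a single stage.

Which pair of frontier orbitals lies closer? The gap from the HOMO of partner A to the LUMO of partner B at B3LYP-D3(BJ)/def2-SVP, 3.6 eV, is smaller than the gap from the HOMO of partner B to the LUMO of partner A at B3LYP-D3(BJ)/def2-SVP, 7.6 eV. And the charge between the two molecules? Partner A has given up 0.34 e of charge at the transition state, and partner B has taken up 0.34 e of charge at the transition state.

Now for the price of all this. The level is ωB97M-V/def2-TZVP//B3LYP-D3(BJ)/def2-SVP in the gas phase, the energies are given in electronic energy and a barrier is counted from the separated molecules, unless something else is named. What does it cost to bring each molecule into its saddle-point shape? The electronic distortion energy of partner A at B3LYP-D3(BJ)/def2-SVP in the gas phase, 29.5 kcal/mol, is larger than that of partner B, 19.4 kcal/mol. Against that stands an electronic interaction energy of -32.3 kcal/mol between the two distorted partners at the transition state at B3LYP-D3(BJ)/def2-SVP in the gas phase. From one side of the arrow to the other, the calculation sets a reaction energy of -3.7 kcal/mol at ωB97M-V/def2-TZVP//B3LYP-D3(BJ)/def2-SVP in the gas phase, in electronic energy, between the separate, relaxed molecules of the two sides.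

And the height of the pass? The barrier in electronic energy above the separated molecules in the gas phase, always with the saddle point and the minima on both sides as optimised at B3LYP-D3(BJ)/def2-SVP, comes to 16.5 kcal/mol at B3LYP-D3(BJ)/def2-SVP, 15.2 kcal/mol at PBE0-D3(BJ)/def2-TZVP, 18.1 kcal/mol at ωB97X-D/6-311+G(d,p), 20.2 kcal/mol at ωB97X-D/def2-TZVP and 17.4 kcal/mol at ωB97M-V/def2-TZVP. The blind forecast of 29.0 kcal/mol for the barrier in electronic energy above the separated molecules at ωB97M-V/def2-TZVP//B3LYP-D3(BJ)/def2-SVP in the gas phase turned out 11.6 kcal/mol too high.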